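Look at the two molecules as drawn. The ylide `C/[N+:7]([CH2-:6])=[CH:5]\C#N` has a methylene end, C6, with a formal negative charge, and N7 next to it is positive and bears a methyl group. C5 on the other side of N7 bears the cyano group. The partner `C1[CH:3]=[CH:8]1` is a ring of three carbons whose double bond joins C3 and C8. Which bonds must change? C5-C3 forms and C6-C8 forms, and C3-C8 and C5-N7 each drop to a single bond. The product `C[N:7]1[CH2:6][C@@H:8]2C[C@@H:3]2[C@H:5]1C#N` has a pyrrolidine ring that shares an edge with a cyclopropane ring. At the exo transition state the reacting atoms form a ring of five.

What would you say about the energies with nothing but these drawings? The forecaster reasoned that the cyano group should make the ylide a somewhat less eager partner. It thought that the bent double bond of the small ring should react very readily. The forecaster concluded that the climb from the free partners would be positive. For the energy of the whole step, the forecaster argued that new sigma bonds would replace weak pi bonds, and it reasoned that the small ring would relax as its alkene carbons become tetrahedral.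

Now you need a convention: the level is ωB97M-V/def2-TZVP//B3LYP-D3(BJ)/def2-SVP in the gas phase and the energies are given in electronic energy, unless something else is named; a barrier is counted from the separated molecules. With that fixed, the saddle point comes out with a -3.6 kcal/mol barrier in electronic energy above the separated molecules at ωB97M-V/def2-TZVP//B3LYP-D3(BJ)/def2-SVP in the gas phase. On the climb, the blind forecast of 6.5 kcal/mol for the barrier in electronic energy above the separated molecules at ωB97M-V/def2-TZVP//B3LYP-D3(BJ)/def2-SVP in the gas phase lies 10.1 kcal/mol over the calculated value. The whole step has a -88.4 kcal/mol reaction energy in electronic energy between the separate, relaxed molecules of the two sides at ωB97M-V/def2-TZVP//B3LYP-D3(BJ)/def2-SVP in the gas phase. The blind forecast of -70.0 kcal/mol for the reaction energy in electronic energy between the separate, relaxed molecules of the two sides at ωB97M-V/def2-TZVP//B3LYP-D3(BJ)/def2-SVP in the gas phase lies 18.4 kcal/mol over the calculated value.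

Is that climb one number only? Set the levels side by side: keeping the structures of the saddle point and of the minima on both sides as B3LYP-D3(BJ)/def2-SVP gave them, the barrier in electronic energy above the separated molecules in the gas phase is -5.7 kcal/mol at B3LYP-D3(BJ)/def2-SVP, -3.8 kcal/mol at B3LYP-D3(BJ)/def2-TZVP, -4.4 kcal/mol at ωB97X-D/def2-SVP, -2.7 kcal/mol at ωB97X-D/def2-TZVP and -3.6 kcal/mol at ωB97M-V/def2-TZVP. Take the shifts one at a time. With the other basis set, going from B3LYP-D3(BJ)/def2-SVP to B3LYP-D3(BJ)/def2-TZVP//B3LYP-D3(BJ)/def2-SVP, in electronic energy in the gas phase, raises the barrier, counted from the separated molecules, by 1.9 kcal/mol. With the other functional, going from B3LYP-D3(BJ)/def2-SVP to ωB97X-D/def2-SVP//B3LYP-D3(BJ)/def2-SVP, in electronic energy in the gas phase, raises the barrier, counted from the separated molecules, by 1.3 kcal/mol. When both are exchanged, going from B3LYP-D3(BJ)/def2-SVP to ωB97X-D/def2-TZVP//B3LYP-D3(BJ)/def2-SVP, in electronic energy in the gas phase, raises the barrier, counted from the separated molecules, by 3.0 kcal/mol.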